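Which bonds have to be made and which broken in `CO/[CH:5]=[CH:6]\C.FC(F)(F)[C:10](=[O:1])[O:7][OH:4]>>CO[C@@H:5]1[C@H:6](C)[O:4]1.FC(F)(F)[C:10]([OH:1])=[O:7]`? The step drawn here, read from left to right, is an epoxidation of an alkene by a peracid (the Prilezhaev reaction). Read the labels and you have the answer: C6-O4, C5-O4 and H4-O1 form, while O4-H4 and O4-O7 are lost. What are you looking at on the left? One molecule is an alkene with its double bond between C5 and C6; C5 carries a methoxy group and one hydrogen, C6 a methyl group and one hydrogen. The other is the peracid: C10 bears a trifluoromethyl group, a double bond to O1 and a single bond to O7, and the chain runs on from O7 through O4 to H4. And on the right? One product is an epoxide, a three-membered ring of two carbons and one oxygen. That oxygen is O4, which passes from O7 to C5 and C6, and C6-C5 drops to a single bond. The other product is trifluoroacetic acid. Where does its acidic hydrogen sit? H4 passes from O4 to O1; C10-O1 drops to a single bond, and O7-C10 rises to a double bond.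

By reaction energy is meant the difference between the separate, relaxed molecules of the two sides; one set of geometries, optimised at B3LYP-D3(BJ)/def2-SVP, serves both levels; electronic energies in the gas phase are used throughout. This step's reaction energy reads -55.6 kcal/mol at B3LYP-D3(BJ)/def2-SVP and -57.8 kcal/mol at ωB97M-V/def2-TZVP: the reaction energy shifts by -2.2 kcal/mol. Over 503 counted steps of this class, the shift has a median of -2.0 kcal/mol, eight of ten from -2.8 kcal/mol to -1.4 kcal/mol; this step, one of those counted, lies inside that span. For a further step in this class, take 2.0 kcal/mol off the value at B3LYP-D3(BJ)/def2-SVP, and the result estimates its reaction energy at ωB97M-V/def2-TZVP, usually to within 0.8 kcal/mol (how far the span above reaches from its median); the margin tells how well the one level can stand in for the other in this class, not how accurate either is. On this step: -55.6 kcal/mol less 2.0 kcal/mol gives -57.6 kcal/mol; at ωB97M-V/def2-TZVP the calculation gives -57.8 kcal/mol; the difference, 0.2 kcal/mol, is inside the margin.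

How often such an estimate holds was counted on some computed cases of the class; for further cases it may hold less often.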